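Let us put the step on the board: `C[Si](C)(C)/[CH:2]=[CH:1]/[C:4](C)=[CH2:7].N#C[C:3]#[CH:6]>>C[Si](C)(C)[C@H:2]1[CH:1]=[C:4](C)[CH2:7][CH:6]=[C:3]1C#N`.

We have two bonds to make, C7-C6 and C2-C3, and the drawing marks none as broken outright. Around them we redraw the chain: C7-C4 drops to a single bond, C1-C2 drops to a single bond, and C4-C1 rises to a double bond. C6-C3 is a triple bond on the left of the arrow and stands as a double bond on the right. Now look at what each end carries. C2 bears the trimethylsilyl group, C4 bears the methyl group, and C7 is a methylene end. In the other molecule, C3 bears the cyano group and C6 carries a hydrogen. The product is a ring of six carbon atoms, and C2 is drawn as a stereocentre. The step drawn here, read from left to right, is a Diels-Alder reaction with an alkyne as the dienophile.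

We optimise the saddle point and the minima on both sides at B3LYP-D3(BJ)/def2-SVP in the gas phase, and at that saddle point the reacting atoms form a ring of six atoms. What barrier and what reaction energy belong to these structures? And when we keep the structures and change only the level, how far does each number differ?

Energies are given in electronic energy at B3LYP-D3(BJ)/def2-SVP in the gas phase and a barrier is counted from the separated molecules, unless something else is named. The calculation gives a barrier that comes to 10.8 kcal/mol in electronic energy above the separated molecules at B3LYP-D3(BJ)/def2-SVP in the gas phase, and with it a -70.4 kcal/mol reaction energy in electronic energy between the separate, relaxed molecules of the two sides at B3LYP-D3(BJ)/def2-SVP in the gas phase.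

Now we work through the single points on those same structures, one name after another, beginning with B3LYP/6-31G(d). Here we write down a barrier that comes to 19.4 kcal/mol in electronic energy above the separated molecules at B3LYP/6-31G(d)//B3LYP-D3(BJ)/def2-SVP in the gas phase, and beside it a -59.7 kcal/mol reaction energy in electronic energy between the separate, relaxed molecules of the two sides at B3LYP/6-31G(d)//B3LYP-D3(BJ)/def2-SVP in the gas phase. In electronic energy in the gas phase, the change from B3LYP-D3(BJ)/def2-SVP to B3LYP/6-31G(d)//B3LYP-D3(BJ)/def2-SVP raises the barrier, counted from the separated molecules, by 8.6 kcal/mol.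

Next on the board goes B3LYP-D3(BJ)/6-31G(d). We note a barrier that comes to 10.0 kcal/mol in electronic energy above the separated molecules at B3LYP-D3(BJ)/6-31G(d)//B3LYP-D3(BJ)/def2-SVP in the gas phase, together with a -70.5 kcal/mol reaction energy in electronic energy between the separate, relaxed molecules of the two sides at B3LYP-D3(BJ)/6-31G(d)//B3LYP-D3(BJ)/def2-SVP in the gas phase. In electronic energy in the gas phase, the change from B3LYP-D3(BJ)/def2-SVP to B3LYP-D3(BJ)/6-31G(d)//B3LYP-D3(BJ)/def2-SVP moves the barrier, counted from the separated molecules, by 0.8 kcal/mol: the two values count as about the same.

Two names remain on our list, and we take M06-2X/def2-TZVP now. It brings a barrier that comes to 19.2 kcal/mol in electronic energy above the separated molecules at M06-2X/def2-TZVP//B3LYP-D3(BJ)/def2-SVP in the gas phase, and also a -66.7 kcal/mol reaction energy in electronic energy between the separate, relaxed molecules of the two sides at M06-2X/def2-TZVP//B3LYP-D3(BJ)/def2-SVP in the gas phase. In electronic energy in the gas phase, the change from B3LYP-D3(BJ)/def2-SVP to M06-2X/def2-TZVP//B3LYP-D3(BJ)/def2-SVP raises the barrier, counted from the separated molecules, by 8.4 kcal/mol.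

We close the list with ωB97X-D/def2-TZVP. Under that name we enter a barrier that comes to 19.1 kcal/mol in electronic energy above the separated molecules at ωB97X-D/def2-TZVP//B3LYP-D3(BJ)/def2-SVP in the gas phase, and then a -69.8 kcal/mol reaction energy in electronic energy between the separate, relaxed molecules of the two sides at ωB97X-D/def2-TZVP//B3LYP-D3(BJ)/def2-SVP in the gas phase. In electronic energy in the gas phase, the change from B3LYP-D3(BJ)/def2-SVP to ωB97X-D/def2-TZVP//B3LYP-D3(BJ)/def2-SVP raises the barrier, counted from the separated molecules, by 8.3 kcal/mol.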